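Look at what sits on the reacting atoms in `C[C@H:6]1[C:9](=O)[CH:2]=[C:3]1C1CCC1>>C/[CH:6]=[C:3](\C1CCC1)[CH:2]=[C:9]=O`. C9 carries the carbonyl oxygen, C6 carries a methyl group and a hydrogen, C3 carries the cyclobutyl group, and C2 carries a hydrogen. You can also see that the reactant has a four-membered ring. Which bonds have to change? C9-C6 breaks, C9-C2 rises to a double bond, C3-C6 rises to a double bond, and C2-C3 drops to a single bond.

As drawn, from left to right, this step is an electrocyclic ring opening of a cyclobutenone to a vinylketene.

Now, how high is the saddle point on the way there? You will meet several correct answers to that one question. Which kind of energy are you quoting, and from which zero are you counting? Keep both questions in mind as we go.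

Read every energy as electronic energy at ωB97M-V/def2-TZVP on geometries from B3LYP-D3(BJ)/def2-SVP in the gas phase unless the sentence names something else, and every barrier as measured from the reactant at its lowest located minimum.

Start with the bare electronic energy, where the step has a barrier of 28.8 kcal/mol above the reactant at its lowest located minimum, in electronic energy at ωB97M-V/def2-TZVP//B3LYP-D3(BJ)/def2-SVP in the gas phase. What does zero-point energy do to that figure? With it, the step has a barrier of 27.0 kcal/mol above the reactant at its lowest located minimum, in electronic energy with zero-point energy at ωB97M-V/def2-TZVP//B3LYP-D3(BJ)/def2-SVP in the gas phase. Enthalpy is the next kind on our list, and the calculation finds a barrier of 27.2 kcal/mol above the reactant at its lowest located minimum, in enthalpy at ωB97M-V/def2-TZVP//B3LYP-D3(BJ)/def2-SVP in the gas phase.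

The free energy of activation is the Gibbs free energy of the transition state minus that of the starting minimum. In the harmonic treatment, the step has a barrier of 26.4 kcal/mol above the reactant at its lowest located minimum, in free energy (harmonic, 1 atm) at ωB97M-V/def2-TZVP//B3LYP-D3(BJ)/def2-SVP in the gas phase. And the low modes? Handled after Grimme, they bring us to a barrier of 26.7 kcal/mol above the reactant at its lowest located minimum, in free energy (low modes after Grimme, 1 atm) at ωB97M-V/def2-TZVP//B3LYP-D3(BJ)/def2-SVP in the gas phase. What about the standard state? The harmonic treatment now stands at a barrier of 26.4 kcal/mol above the reactant at its lowest located minimum, in free energy (harmonic, 1 M) at ωB97M-V/def2-TZVP//B3LYP-D3(BJ)/def2-SVP in the gas phase. With the low modes after Grimme, you read a barrier of 26.7 kcal/mol above the reactant at its lowest located minimum, in free energy (low modes after Grimme, 1 M) at ωB97M-V/def2-TZVP//B3LYP-D3(BJ)/def2-SVP in the gas phase.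

Now the second question: from where do you count? So far every count began at the reactant's lowest minimum. The path itself starts from a minimum of its own. On that path the step has a barrier of 28.9 kcal/mol above the minimum at the reactant end of the path, in electronic energy at ωB97M-V/def2-TZVP//B3LYP-D3(BJ)/def2-SVP in the gas phase.

Where does the step lead? This step has a 3.3 kcal/mol reaction energy between the minima at the two ends of the path, in electronic energy at ωB97M-V/def2-TZVP//B3LYP-D3(BJ)/def2-SVP in the gas phase. The same path shows a 1.1 kcal/mol reaction energy between the minima at the two ends of the path, in electronic energy at B3LYP-D3(BJ)/def2-SVP in the gas phase.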